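Let us start with the forecaster's first thought, and for that you need the two structures it saw. Read the step as drawn: `O=c1o[cH:6][cH:2][cH:3][cH:9]1.COC(=O)[C:4](NC(C)=O)=[CH2:7]>>COC(=O)[C@@:4]1(NC(C)=O)[C@@H:9]2C(=O)O[C@@H:6]([CH:2]=[CH:3]2)[CH2:7]1`. The step drawn here, read from left to right, is a Diels-Alder reaction of a 2-pyrone with an alkene. Partner A is `O=c1[cH:9][cH:3][cH:2][cH:6]o1`, which bears C2, C3, C6 and C9, and partner B is `[CH2:7]=[C:4](NC(C)=O)C(=O)OC`, which bears C4 and C7.

What can you read off? Partner A is a six-membered ring with one ring oxygen and a carbonyl carbon beside it. C6 is bonded to that ring oxygen, and C9 is bonded to the carbonyl carbon. On partner B, C4 carries the ester group and the acetamido nitrogen, while C7 is a bare methylene end. Two bonds form, C9-C4 and C6-C7. C4-C7, C2-C6 and C3-C9 drop to single bonds, and C3-C2 rises to a double bond.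

So what came to mind first? The forecaster reasoned, mistakenly, that the ring oxygen should make C6 the more electron-rich end of partner A, and that the carbonyl should make C9 the more electron-poor end; in fact these groups make C9 the more electron-rich end and C6 the more electron-poor one. It judged that C7 would be the end approached first. The forecaster expected C6-C7 to be the shorter distance at the saddle point because that pairing should have the best orbital match. It reasoned that C9-C4 should be the longer one because the ester and amide groups would shield C4. The forecaster thought that these groups would also let C4 tolerate an incomplete bond. And the height of the barrier? The forecaster argued that both partners should be electron-poor, and that partner A would have to give up conjugation in its ring. It concluded that the forming bonds should stand between separated and formed, with a central transition state.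

Now to the calculation, and to the energies. For these, unless something else is named, an energy here is an electronic energy at ωB97M-V/def2-TZVP on geometries from B3LYP-D3(BJ)/def2-SVP in the gas phase, and a barrier is counted from the complex of the two partners.

How much does it cost to bring the partners into their saddle-point shapes? Begin from the separated molecules. The 22.0 kcal/mol of electronic energy to distort partner A, the 11.9 kcal/mol of electronic energy to distort partner B and the electronic interaction energy of -25.6 kcal/mol between them add up to the barrier of 8.3 kcal/mol in electronic energy above the separated molecules at B3LYP-D3(BJ)/def2-SVP in the gas phase.

Now take the climb from the complex, where the calculation arrives at a 26.4 kcal/mol barrier in electronic energy above the complex of the two partners at ωB97M-V/def2-TZVP//B3LYP-D3(BJ)/def2-SVP in the gas phase. The blind forecast of 22.0 kcal/mol for the barrier in electronic energy above the complex of the two partners at ωB97M-V/def2-TZVP//B3LYP-D3(BJ)/def2-SVP in the gas phase was 4.4 kcal/mol too low.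

And the whole path? The path has a single stage, with a reaction energy of -11.2 kcal/mol in electronic energy between the minima at the two ends of the path at ωB97M-V/def2-TZVP//B3LYP-D3(BJ)/def2-SVP in the gas phase.

Turn next to the geometry of the saddle point. The optimised structure has a C9-C4 distance of 2.88 Å at the transition state. The forecast of 2.65 Å for C9-C4 was 0.23 Å too short. The other new bond stands at a C6-C7 distance of 1.88 Å. The forecast of 2.15 Å for C6-C7 was 0.27 Å too long. For comparison, the adduct has a C9-C4 distance of 1.60 Å at the product end of the path and a C6-C7 distance of 1.54 Å.

How far have the bonds come? For that question, charges are IAO charges and bond orders are Wiberg bond orders in the IAO basis, at B3LYP-D3(BJ)/def2-SVP. The two new bonds have a bond order of 0.14 for C9-C4 at the transition state and a bond order of 0.57 for C6-C7. Inside partner A you find a bond order of 1.48 for C3-C2 and a bond order of 1.23 for C2-C6, and partner B has a bond order of 1.30 for C4-C7. C9-C4 has covered 15% of the way to its product bond order, and C6-C7 has covered 58% of the way to its product bond order. The two forming bonds have made 37% of their change in bond order on average. The blind forecast that the transition state would be central does not hold: the saddle point is early.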